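Start with the structures as drawn: `CC(C)/[C:6](=[N:3]\C)[N-:8][N+:1]#[C:2]c1ccccc1>>CC(C)[c:6]1[n:3](C)[c:2](-c2ccccc2)[n:1][n:8]1`. Which groups sit on the reacting atoms? C2 carries the phenyl ring and is joined by a triple bond to N1. N3 carries a methyl group and is double-bonded to C6, and C6 carries the isopropyl group. N8 bears the formal negative charge, N1 the formal positive one. What has to happen? C2-N3 forms, and that one new bond closes the ring. Count the ring in the product for yourself: C2, N3, C6, N8 and N1, five atoms, with the phenyl, methyl and isopropyl groups on the atoms that carried them in the reactant. As drawn, from left to right, this step is a ring closure of an N-imidoyl nitrile imine to a 4H-1,2,4-triazole.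

Now two questions for you. How high is the barrier of this step, and how far does that number differ from one level to another? Here the level is B3LYP-D3(BJ)/def2-SVP in the gas phase, energies are told in electronic energy and a barrier is measured from the reactant at its lowest located minimum, save where something else is named. The saddle point and the minima on both sides were optimised at B3LYP-D3(BJ)/def2-SVP, and each of the other levels you meet here is a single point on those geometries.

What does the geometry's own level give? You get a barrier of 4.5 kcal/mol above the reactant at its lowest located minimum, in electronic energy at B3LYP-D3(BJ)/def2-SVP in the gas phase. For the whole step, the calculation arrives at a reaction energy that comes to -55.0 kcal/mol between the reactant and the product, each at its lowest located minimum, in electronic energy at B3LYP-D3(BJ)/def2-SVP in the gas phase.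

Now take B3LYP/def2-SVP, with the same basis set. Here you find a barrier of 6.0 kcal/mol above the reactant at its lowest located minimum, in electronic energy at B3LYP/def2-SVP//B3LYP-D3(BJ)/def2-SVP in the gas phase. Beside it stands a reaction energy that comes to -52.0 kcal/mol between the reactant and the product, each at its lowest located minimum, in electronic energy at B3LYP/def2-SVP//B3LYP-D3(BJ)/def2-SVP in the gas phase. How large is the shift? With B3LYP-D3(BJ)/def2-SVP as the reference, B3LYP/def2-SVP//B3LYP-D3(BJ)/def2-SVP gives a barrier, counted from the reactant at its lowest located minimum, that is 1.5 kcal/mol higher, in electronic energy in the gas phase.

Next comes PBE0-D3(BJ)/def2-SVP, again with the same basis set. For the saddle point, you now have a barrier of 4.7 kcal/mol above the reactant at its lowest located minimum, in electronic energy at PBE0-D3(BJ)/def2-SVP//B3LYP-D3(BJ)/def2-SVP in the gas phase. The step as a whole shows a reaction energy that comes to -60.5 kcal/mol between the reactant and the product, each at its lowest located minimum, in electronic energy at PBE0-D3(BJ)/def2-SVP//B3LYP-D3(BJ)/def2-SVP in the gas phase. And the shift? With B3LYP-D3(BJ)/def2-SVP as the reference, PBE0-D3(BJ)/def2-SVP//B3LYP-D3(BJ)/def2-SVP moves the barrier, counted from the reactant at its lowest located minimum, by no more than 0.2 kcal/mol, in electronic energy in the gas phase: the two values count as about the same.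

One level remains, and it changes the basis set as well. What do you read there? The saddle point stands at a barrier of 5.3 kcal/mol above the reactant at its lowest located minimum, in electronic energy at M06-2X/6-311+G(d,p)//B3LYP-D3(BJ)/def2-SVP in the gas phase. The step as a whole comes with a reaction energy that comes to -61.8 kcal/mol between the reactant and the product, each at its lowest located minimum, in electronic energy at M06-2X/6-311+G(d,p)//B3LYP-D3(BJ)/def2-SVP in the gas phase. Finally, the shift for this level: with B3LYP-D3(BJ)/def2-SVP as the reference, M06-2X/6-311+G(d,p)//B3LYP-D3(BJ)/def2-SVP moves the barrier, counted from the reactant at its lowest located minimum, by no more than 0.8 kcal/mol, in electronic energy in the gas phase: the two values count as about the same.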